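`O=C[C:1]([CH:8]=[CH2:9])=[CH2:6].C1CC1[CH:7]=[S:5]>>O=C[C:1]1=[CH:8][CH2:9][S:5][C@@H:7](C2CC2)[CH2:6]1`

`O=C[C:1]([CH:8]=[CH2:9])=[CH2:6].c1ccc([CH:7]=[S:5])cc1>>O=C[C:1]1=[CH:8][CH2:9][S:5][C@@H:7](c2ccccc2)[CH2:6]1`

The two reactions drawn here belong to one class: read from left to right, each is a hetero-Diels-Alder reaction of a diene with a thiocarbonyl compound.

The single change between the two structures is the group on C7: a cyclopropyl ring in the cyclopropyl member, a phenyl ring in the phenyl member. That group is attached through one of its ring carbons directly to C7, an atom that gains a bond in the reaction. In each thiocarbonyl compound, C7 also carries one hydrogen and is double-bonded to S5. The diene is the same molecule in both members: a chain of four carbons, C6, C1, C8 and C9, with double bonds C6-C1 and C8-C9 and an aldehyde group on C1. In both reactions two new bonds form, C6-C7 and C9-S5, each joining one end of the diene to one atom of the thiocarbonyl unit. No pair of bonded atoms comes apart. C7-S5, C6-C1 and C8-C9 each drop to a single bond, and C1-C8 rises to a double bond. Each product is a six-membered ring of five carbons and one sulfur atom, with the aldehyde group on C1. In that ring, C7 is a stereocentre bonded to S5, C6, one hydrogen and the cyclopropyl or phenyl group.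

No lower barrier is named where the two lie within 1.0 kcal/mol; the two barriers have the same kind of zero: the separated molecules; the level B3LYP-D3(BJ)/def2-SVP and the gas phase apply to every barrier here; the geometries come from B3LYP-D3(BJ)/def2-SVP for both kinds of energy, the harmonic frequencies from the same level; a zero-point-corrected energy holds the electronic energy and the zero-point energy of the harmonic vibrations.

In electronic energy, the cyclopropyl member has a barrier of 4.7 kcal/mol and the phenyl member one of 2.7 kcal/mol; the phenyl member's is the lower by 2.0 kcal/mol.

For the cyclopropyl member the barrier in the zero-point-corrected energy is 5.9 kcal/mol, for the phenyl member it is 3.8 kcal/mol; the phenyl member's is the lower by 2.1 kcal/mol.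

From electronic energy to the zero-point-corrected energy the cyclopropyl member's barrier moves by +1.2 kcal/mol and the phenyl member's by +1.1 kcal/mol; with its sign, as the phenyl member's barrier less the cyclopropyl member's, the gap reads -2.0 kcal/mol and then -2.1 kcal/mol: a move of 0.1 kcal/mol.

With 80 pairs of 107 reactions of this class counted, a gap moves by 0.1 kcal/mol in the median where a barrier moves by 1.3 kcal/mol (sizes alone), and by 0.3 kcal/mol or less in eight pairs of ten; where the gap is called in electronic energy, in 57 pairs, the order holds in the zero-point-corrected energy in 57, turns in none and is too close to call in none; the class's count takes in this pair too.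

For a further pair of this class, what the gap is in electronic energy serves as the estimate in the zero-point-corrected energy, and eight of ten stay within 0.3 kcal/mol of that; a single barrier is another matter: its median move, 1.3 kcal/mol, is at least twice the gap's, 0.1 kcal/mol; how true the harmonic treatment is lies outside these numbers.

For this pair the gap's move is 0.1 kcal/mol: within the 0.3 kcal/mol that covers eight cases of ten; the pair's order holds: the phenyl member has the lower barrier in electronic energy and in the zero-point-corrected energy.

How often such an estimate holds was counted on some computed cases of the class; for further cases it may hold less often.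

The members are compared by their exo transition states, and the endo ones are left out.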